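In `CS(=O)(=O)[C:6](C)=[CH2:1].FC(F)(F)[C:2](=[O:8])[O:9][OH:5]>>CS(=O)(=O)[C@@:6]1(C)[CH2:1][O:5]1.FC(F)(F)[C:2]([OH:8])=[O:9]`, the bonds C1-O5, C6-O5 and H5-O8 have to be made, and the bonds O5-H5 and O5-O9 have to be broken. The step drawn here, read from left to right, is an epoxidation of an alkene by a peracid (the Prilezhaev reaction). One reactant, `CS(=O)(=O)[C:6](C)=[CH2:1]`, is an alkene whose double bond joins C1 and C6. C1 is a methylene end and bears two hydrogens. C6 is the substituted end and carries no hydrogen: it bears a methyl group and a methylsulfonyl group, whose sulfur carries two oxo oxygens and a further methyl group. The other reactant, `FC(F)(F)[C:2](=[O:8])[O:9][OH:5]`, is trifluoroperacetic acid. Its carbonyl carbon C2 bears the trifluoromethyl group, a double bond to O8 and a single bond to O9, and O9 is joined to O5, which carries H5. O5 is the atom handed over to the alkene: it gives up both of its bonds in the peracid, O5-O9 and O5-H5, and takes up two new bonds to carbon, C1-O5 and C6-O5. C1-C6 drops to a single bond. H5 passes to O8, C2-O8 drops to a single bond, and O9-C2 rises to a double bond. New in `C[C@:6]1(S(C)(=O)=O)[CH2:1][O:5]1` is a three-membered ring of C1, C6 and O5, an epoxide, and C6, now with four different substituents, is drawn with one configuration. The other product, `[O:9]=[C:2]([OH:8])C(F)(F)F`, is trifluoroacetic acid, with H5 as its hydroxyl hydrogen and O9 as its carbonyl oxygen. Barriers from the separated molecules, in electronic energy, in the gas phase, on geometries optimised at B3LYP-D3(BJ)/def2-SVP. This step's barrier reads 8.2 kcal/mol at B3LYP-D3(BJ)/def2-SVP and 10.5 kcal/mol at B3LYP-D3(BJ)/def2-TZVP, a move by +2.3 kcal/mol. Among the 149 steps of its class computed alike the median move is +1.9 kcal/mol; between +0.8 kcal/mol and +3.1 kcal/mol lie eight of ten: this step lies inside that span. What to allow for on a next step of this class computed alike: 1.2 kcal/mol around the barrier at B3LYP-D3(BJ)/def2-SVP with the class's median added, as in eight of ten or more of these steps. Held against this step: the sum, 10.1 kcal/mol, lies 0.4 kcal/mol from the barrier at B3LYP-D3(BJ)/def2-TZVP, 10.5 kcal/mol: inside the allowance.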